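`C/[N:5]=[CH:2]/[O:9][CH:3]=O>>C[N:5]([CH:2]=[O:9])[CH:3]=O`

`CC(C)[C:3](=O)[O:9]/[CH:2]=[N:5]/C>>CC(C)[C:3](=O)[N:5](C)[CH:2]=[O:9]`

The two reactions drawn here belong to one class: read from left to right, each is a Mumm rearrangement.

Both reactions share one core. In the hydrogen member and in the isopropyl member alike, the reactant is an open chain: N5 carries a methyl group and a double bond to C2, C2 carries a hydrogen and a single bond to O9, and O9 is joined to the carbonyl carbon C3. N5-C3 forms and O9-C3 breaks. C2-O9 rises to a double bond, and C2-N5 drops to a single bond. The one change between the two lies on C3 itself, the atom that gains the bond to N5 and loses the bond to O9: the hydrogen member has a hydrogen there, the isopropyl member an isopropyl group. Each product is an imide, in which N5 bears the methyl group and two carbonyl groups, one built on C2 and the other on C3.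

A barrier means, for both members, the height above the reactant at its lowest located minimum; one set of geometries, from B3LYP-D3(BJ)/def2-SVP, serves both levels; two barriers that lie 1.0 kcal/mol or less apart count as too close to call; every barrier below is an electronic energy in the gas phase.

For the hydrogen member the barrier at B3LYP-D3(BJ)/def2-SVP is 22.8 kcal/mol, for the isopropyl member it is 18.7 kcal/mol: the isopropyl member has the lower one, by 4.1 kcal/mol.

The hydrogen member's barrier stands at 22.0 kcal/mol and the isopropyl member's at 18.1 kcal/mol at B3LYP-D3(BJ)/def2-TZVP, a gap of 3.9 kcal/mol with the isopropyl member as the lower.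

Going from B3LYP-D3(BJ)/def2-SVP to B3LYP-D3(BJ)/def2-TZVP, the barrier of the hydrogen member moves by -0.8 kcal/mol, that of the isopropyl member by -0.6 kcal/mol; the isopropyl member's barrier less the hydrogen member's makes a gap of -4.1 kcal/mol before the change and of -3.9 kcal/mol after, a move of 0.2 kcal/mol.

Among 136 counted pairs that 109 reactions of the class form, barriers move by 0.5 kcal/mol in the median, gaps by 0.2 kcal/mol, each taken without its sign; in eight of ten pairs the gap moves by 0.4 kcal/mol at most; counted over the 70 pairs whose gap is called at B3LYP-D3(BJ)/def2-SVP: the same order at B3LYP-D3(BJ)/def2-TZVP in 67, the other order in none, too close to call in 3; the count holds this pair too.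

For a further pair of this class, the gap at B3LYP-D3(BJ)/def2-SVP carries over to B3LYP-D3(BJ)/def2-TZVP as it is, within 0.4 kcal/mol in eight cases of ten; a single barrier is another matter: its median move, 0.5 kcal/mol, is at least twice the gap's, 0.2 kcal/mol; what is counted is how the change of level carries through a pair, not the error of either level.

Here the gap moves by 0.2 kcal/mol and so lies within the 0.4 kcal/mol that eight of ten keep; the pair's order holds: the isopropyl member has the lower barrier at B3LYP-D3(BJ)/def2-SVP and at B3LYP-D3(BJ)/def2-TZVP.

How often such an estimate holds was counted on some computed cases of the class; for further cases it may hold less often.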